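`CO[Si](OC)(OC)[C:5](/[CH:8]=[CH:9]\[CH:2]=[CH2:4])=[O:1]`

The one bond that has to be made, C4-O1, and the five bonds that have to change order, C4-C2, C9-C8, C5-O1, C2-C9 and C8-C5, can all be read from the reaction as drawn: `CO[Si](OC)(OC)[C:5](/[CH:8]=[CH:9]\[CH:2]=[CH2:4])=[O:1]>>CO[Si](OC)(OC)[C:5]1=[CH:8][CH:9]=[CH:2][CH2:4][O:1]1`. As drawn, from left to right, this step is a 6 pi electrocyclic ring closure.

The reactant is an open-chain acylsilane with no ring in it. Its carbonyl group is C5 double-bonded to O1. On one side C5 carries a trimethoxysilyl group, and on the other a chain of four carbons, joined to it through the single bond C8-C5. That chain runs C8, C9, C2, C4, with the double bonds C9-C8 and C4-C2 and the single bond C2-C9 between them. Three double bonds therefore stand in one conjugated line of six atoms, with O1 at one end and C4 at the other. C8, C9 and C2 each bear one hydrogen, and C4 is a methylene end with two. The double bond C9-C8 is drawn cis, with C5 and C2 on the same side of it. The three methoxy groups sit on silicon, which is bonded to C5 and stands outside the line of six atoms.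

The two ends of that line join in the new bond C4-O1. C5-O1 drops to a single bond, C4-C2 drops to a single bond, and C9-C8 drops to a single bond. C2-C9 rises to a double bond, and C8-C5 rises to a double bond. The product has a new six-membered ring of one oxygen and five carbons, in which C4 is a methylene bonded to O1 and C5 bears the trimethoxysilyl group.

On geometries from B3LYP-D3(BJ)/def2-SVP throughout: electronic energies in the gas phase, with barriers from the reactant at its lowest located minimum. From M06-2X/def2-TZVP to ωB97M-V/def2-TZVP this step's barrier goes from 17.4 kcal/mol to 16.7 kcal/mol: by -0.7 kcal/mol. For that change the class's median is -0.4 kcal/mol over 171 steps computed alike; eight of ten lie between -1.0 kcal/mol and +0.2 kcal/mol; this step lies inside that span. The class's median move, -0.4 kcal/mol, is small: what counts on a next step of this class computed alike is the allowance: the barrier at M06-2X/def2-TZVP with the median added came within 0.6 kcal/mol of the barrier at ωB97M-V/def2-TZVP in eight of ten or more of these steps. Tried on this step: 17.0 kcal/mol expected, 16.7 kcal/mol found at ωB97M-V/def2-TZVP: off by 0.3 kcal/mol, inside the allowance.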